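The question is which bonds change in the step `CC(C)(C)O[C:1]1=[CH:9][S:8][C@H:7]1C>>CC(C)(C)O/[C:1](=[CH:7]\C)[CH:9]=[S:8]`, and where its barrier stands among the steps of its class. A tert-butoxy group sits on C1 through its oxygen atom, C7 next to it carries a methyl group and one hydrogen, and C9 carries one hydrogen. As drawn, from left to right, this step is a four-electron ring opening of a 2H-thiete. The reactant `C[C@@H:7]1[S:8][CH:9]=[C:1]1OC(C)(C)C` is a four-membered ring of C1, C9, S8 and C7, with a double bond between C1 and C9 and a stereocentre at C7; S8 is bonded to C9 and C7. The ring opens at the sulfur: S8-C7 breaks. C1-C7 rises to a double bond, S8-C9 rises to a double bond, and C9-C1 drops to a single bond. The product `C/[CH:7]=[C:1](/[CH:9]=[S:8])OC(C)(C)C` is an open-chain thioaldehyde: S8 is terminal, bonded to C9 alone, and C7, the former stereocentre, now bears the methyl group, one hydrogen and the double bond to C1. Gas phase, electronic energies, barriers from the reactant at its lowest located minimum; the geometries come from B3LYP-D3(BJ)/def2-SVP. At B3LYP/def2-SVP this step's barrier is 23.5 kcal/mol, at B3LYP-D3(BJ)/def2-SVP 22.7 kcal/mol: a move by -0.8 kcal/mol. Computed alike, 106 steps of its class show a median move of +0.2 kcal/mol; eight of ten moves range from -0.5 kcal/mol to +0.7 kcal/mol: this step lies under the lower end of that span. In the median the class hardly moves, by +0.2 kcal/mol: what matters is the allowance; the class's median added to the barrier at B3LYP/def2-SVP estimates the barrier at B3LYP-D3(BJ)/def2-SVP for a next step computed alike, 0.7 kcal/mol being the allowance: in the class itself that held for eight of ten or more of the steps. This step's own barriers, 23.5 kcal/mol at B3LYP/def2-SVP and 22.7 kcal/mol at B3LYP-D3(BJ)/def2-SVP, differ by 0.8 kcal/mol; the class's median added gives a sum of 23.7 kcal/mol, 1.0 kcal/mol away: outside the allowance; here the barrier at B3LYP/def2-SVP taken as it is lies nearer than the sum. This step is itself among the 106 steps counted.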